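Look at the reactant `N/N=C(\N)C(=O)NN` with me, and at the labelled reaction `N/[N:2]=[C:8](\N)[C:1](=[O:3])[NH:7]N>>N[N:2]([C:8](N)=[C:1]=[O:3])[NH:7]N`. You see a carbonyl carbon, C1, doubly bonded to O3. On one side C1 carries N7, a nitrogen with one hydrogen and an amino group. On the other side it is joined to C8. C8 bears an amino group of its own and is doubly bonded to N2, and N2 carries yet another amino group. What has to happen to reach `N[NH:7][N:2](N)[C:8](N)=[C:1]=[O:3]`? N7-C1 breaks and N7-N2 forms. In the drawn structures C8-N2 drops to a single bond and C1-C8 rises to a double bond. N7 moves with its hydrogen and its amino group, and no hydrogen changes its place. The reacting atoms N7, C1, C8 and N2 form a ring of four atoms at the transition state.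

What would you say from the structures alone? A forecaster who saw no number tried. The forecaster pictured N7 bridging C1 and N2 in one continuous event, so that the path should run without an intermediate. The forecaster reasoned that the reactant's amino lone pairs are delocalised into the carbonyl and imine groups, and that the product gives this up. It reasoned that four nitrogens in a row would repel one another through their lone pairs, so the transition state should look like the product. The forecaster argued that the lone pair on N2 would resist the incoming N7, so that the old bond of N7 should give way before the new one closes. The donating amino groups were expected to ease the cost somewhat, yet the barrier was still expected to be costly.

Now follow the calculated path. Two conventions come before anything else. For energies, unless something else is named, an energy here is an electronic energy at B3LYP-D3(BJ)/def2-SVP in the gas phase, and a barrier is counted from the minimum at the reactant end of the path. For the bonds, charges are IAO charges and bond orders are Wiberg bond orders in the IAO basis.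

Where do the two bonds of N7 stand in the middle of the journey? Keep your eye on the four-membered ring: at 51% of the stretch of the path in which the bonds change the electronic energy at B3LYP-D3(BJ)/def2-SVP in the gas phase is 82.8 kcal/mol above the minimum at the reactant end of the path, with N7-N2 at 1.87 Å (bond order 0.51), N7-C1 at 1.54 Å (0.80). How high is the top? The path's own summit is a barrier in electronic energy above the minimum at the reactant end of the path at B3LYP-D3(BJ)/def2-SVP in the gas phase that comes to 83.7 kcal/mol. On the same geometries, the second level of theory gives a barrier in electronic energy above the minimum at the reactant end of the path at ωB97M-V/def2-TZVP//B3LYP-D3(BJ)/def2-SVP in the gas phase that comes to 85.2 kcal/mol. On that height, the blind forecast of 55.0 kcal/mol for the barrier in electronic energy above the minimum at the reactant end of the path at B3LYP-D3(BJ)/def2-SVP in the gas phase was 28.7 kcal/mol too low.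

And where on the path is that summit? The transition state comes at 55% of the stretch of the path in which the bonds change. As for its position, the blind forecast that the transition state would be late does not hold: judged by how far the bond changes have come, the transition state is central.

Which of the two bonds of N7 goes when? Take the new bond: N7-N2 reaches half of its change at 51% of the stretch of the path in which the bonds change. For the old bond, N7-C1 reaches half of its change at 59% of that stretch. Turning to the sequence: the blind forecast that N7-C1 would change before N7-N2 along the path has the numbers leaning against it: they put N7-N2 ahead, though not by enough on every measure for a firm call. The forecast that the path would run in one stage holds: along the path the bonds change in one stage.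

Finally, go to the product end and look at N7 once again, now with its new neighbour: at 99% of the stretch of the path in which the bonds change the electronic energy at B3LYP-D3(BJ)/def2-SVP in the gas phase is 73.4 kcal/mol above the minimum at the reactant end of the path, with N7-N2 at 1.44 Å (bond order 0.95), N7-C1 at 2.31 Å (0.13).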